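The first thought on seeing these structures goes to the acetyl methylimidazolium: `Cc1ccc([C@@](c2cncnc2)(C2CCCCC2)[OH:5])cc1.Cn1cc[n+:8]([C:7](C)=O)c1.CC(C)C(=O)[O-:4]>>Cc1ccc([C@@](c2cncnc2)(C2CCCCC2)[O:5][C:7](C)=O)cc1.CC(C)C(=O)[OH:4].Cn1cc[n:8]c1`

The drawing shows an acyl transfer from an acyl imidazolium ion to an alcohol, with a carboxylate taking the proton. The forecaster was given the drawings, the bonds that change, the method and the questions, and no number. The forecaster reasoned that the carbonyl carbon C7 should be unusually electrophilic. It concluded that a neutral leaving ring would make this cation a very strong acylating agent.

What stands against that reactivity? The substrate carries its hydroxyl group on a carbon that also bears a cyclohexyl group, a pyrimidine ring and a methylphenyl ring. The isobutyrate carries the negative charge, and the acetyl methylimidazolium carries the positive one. The forecaster pictured the reactants in the gas phase as a tightly bound ion pair. It reasoned that part of this attraction would be given up as charge was neutralised. The forecaster judged O5 to be very hindered, and it reasoned that approach to C7 would cost energy. The small acetyl group should limit that cost. The forecaster reasoned that the pyrimidine ring would make the alcohol somewhat more acidic but its oxygen less nucleophilic. These two effects were expected to roughly offset each other.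

How high should the barrier be? The forecaster concluded that the high electrophilicity would be offset by the ion-pair stabilisation and the hindrance at O5.

What should the transition state look like? The forecaster expected one transition state for the whole step. It reasoned that a bare carboxylate in the gas phase would be a powerful base. The forecaster argued that O5 would become a good nucleophile only once its proton was largely removed. H5 should therefore sit past the midpoint, nearer O4 than O5. The new O5-C7 bond should be partly formed but well developed.

Now the energies. Energies and geometries come from the neural network potential OrbMol v2. The potential was fitted to ωB97M-V/def2-TZVPD. The electronic energies were corrected by a small network taught on related steps at the potential's target DFT level. Gas-phase electronic energy is meant, counted from the reactant-side minimum; at the start of the path the molecules lie together as a single complex. The calculation places a reaction energy that comes to -16.4 kcal/mol from the first minimum to the last, the products staying together as one complex. This step has a 13.5 kcal/mol barrier. The blind forecast of 13.0 kcal/mol for the barrier lies 0.5 kcal/mol under the calculated value. Only one starting conformer and arrangement of the partners was followed.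

How far have the bonds changed at the transition state? Bond orders are of Wiberg's kind, by GFN2-xTB. For the bond that breaks at the nitrogen, the reactant side shows C7-N8 of length 1.46 Å at the start of the path and the saddle point shows C7-N8 measuring 1.52 Å at the transition state. Beside that stands C7-N8 with a bond order of 0.80.

What of the hydroxyl bond? The same two pictures show an O5-H5 length of 0.99 Å at the reactant end and O5-H5 measuring 1.39 Å at the saddle. The saddle point carries O5-H5 with a bond order of 0.22.

Which picture do the new bonds give? O5-C7 forms in this step. The product has an O5-C7 distance of 1.34 Å in the path's last minimum. The saddle point carries O5-C7 with a bond order of 0.39 at the saddle, beside O5-C7 of length 1.90 Å in the transition structure. The forecast of 1.80 Å for O5-C7 is 0.10 Å shorter than the calculated value.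

H5-O4 forms as well. The product shows H5-O4 at 1.00 Å at the product end of the path. The saddle point has H5-O4 with a bond order of 0.60 at the saddle, beside H5-O4 at 1.08 Å at the saddle. The guess of 1.12 Å for H5-O4 is 0.04 Å longer than the calculated value. The electronic energies include no zero-point energy, and a hydrogen moves in this step. A hydrogen bond that is not drawn joins the former H5 to N8 at the end. The path ends with the imidazole off the carbon, and a shallow adduct in between cannot be ruled out at the reference level.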